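Two bonds have to be made in `O=[C:9]=[CH:6]F.FC(F)(F)c1cccc([CH:5]=[O:4])c1>>O=[C:9]1[C@H:6](F)[C@H:5](c2cccc(C(F)(F)F)c2)[O:4]1`, C6-C5 and C9-O4, and none has to be broken outright. C6-C9 drops to a single bond, and C5-O4 drops to a single bond. On the one side stands fluoroketene, `O=[C:9]=[CH:6]F`, in which C9 is doubly bonded both to its oxygen and to C6, and C6 carries one fluorine and one hydrogen. Beside it stands the aldehyde `[O:4]=[CH:5]c1cccc(C(F)(F)F)c1`, whose carbonyl carbon C5 carries one hydrogen and an aryl ring, and whose carbonyl oxygen is O4. That aryl ring also bears a trifluoromethyl group, meta to the carbon that holds C5, and none of its own bonds changes in the drawn reaction.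

The new bonds join carbon to carbon and carbon to oxygen: C6, the fluorine-bearing carbon of the ketene, becomes bonded to C5, and C9 becomes bonded to O4. Tracing the atoms gives the closed path C9, C6, C5, O4 and back to C9, so the product `O=[C:9]1[O:4][C@@H:5](c2cccc(C(F)(F)F)c2)[C@H:6]1F` contains a four-membered ring of three carbons and one oxygen. C9 keeps its other oxygen as a carbonyl group outside the ring. The product is a beta-lactone. C6 now holds fluorine, hydrogen, C9 and C5, while C5 holds hydrogen, the aryl ring, C6 and O4. Each of these two carbons carries four different substituents, and the product as drawn fixes a configuration at both. The drawn ends of the reaction tell which atoms end up joined, and they leave open in what sequence the two new bonds arise. The question for the calculation is how high the barrier of this one step stands.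

Energies are electronic, at B3LYP-D3(BJ)/def2-SVP; the barrier is counted from the complex of the two partners; each number in a solvent rests on single points at the gas-phase geometries and is set against the gas phase; 0.5 kcal/mol or less counts as about the same. The calculation assigns the step a barrier of 14.8 kcal/mol in the gas phase. For acetonitrile, the conductor-like model lowers the barrier by 1.7 kcal/mol; SMD lowers it by 2.4 kcal/mol. For toluene, the conductor-like model lowers the barrier by 0.9 kcal/mol; SMD lowers it by 1.2 kcal/mol. Acetonitrile leaves the barrier 0.8 kcal/mol below where toluene leaves it, both in the conductor-like model. By charge is meant the IAO charge. The labelled atoms are C9, the ketene carbon bearing the carbonyl oxygen, C6, the ketene carbon bearing fluorine, C5, the aldehyde carbon, and O4, the aldehyde oxygen; at them C6-C5 and C9-O4 form, and C6-C9 and C5-O4 each drop to a single bond. The labelled atoms bear about as much charge, whatever its sign, at the transition state as at the reactant end of the path. Of every 100 steps computed alike whose labelled atoms bear about as much charge, signs aside, at the transition state, acetonitrile in the conductor-like model lowers the barrier in 51, leaves it about the same in 33 and raises it in 16: this step is one of the 51 with the lower barrier; in SMD acetonitrile lowers this step's barrier.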